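Question: one saddle point can be quoted as several barriers, so what does "the barrier" of this step amount to, and which numbers stand beside it?

In `C[C:8](/[CH:5]=[N:1]/c1cccc(C#N)c1)=[N+:7]=[N-:4]>>C[c:8]1[cH:5][n:1](-c2cccc(C#N)c2)[n:4][n:7]1`, a methyl group sits on C8, and C8 also carries the diazo unit, with N7 bonded to it and N4 at the open end. Next to C8 stands C5, which bears one hydrogen and a double bond to N1. N1 carries an aryl ring with a cyano group in the meta position. The atoms N1, C5, C8, N7 and N4 make up an open chain in the reactant. The product holds a five-membered ring. The substituents stay where they were: the methyl group on C8, the aryl ring on N1 and the hydrogen on C5. Comparing the two sides, the new bond N1-N4 forms, C5-C8 gains double-bond character, and N1-C5 and N7-C8 each drop to a single bond.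

As drawn, from left to right, this step is a ring closure of an alpha-diazoimine to a 1,2,3-triazole.

How high is the saddle point above the reactant end of the path? What happens to that number when the level of theory changes and the geometries stay? Where does the step lead?

A number needs its terms: unless something else is named, an energy here is an electronic energy at ωB97M-V/def2-TZVP on geometries from B3LYP-D3(BJ)/def2-SVP in the gas phase, and a barrier is counted from the minimum at the reactant end of the path. On these terms, the step has a barrier of 9.2 kcal/mol in electronic energy above the minimum at the reactant end of the path at ωB97M-V/def2-TZVP//B3LYP-D3(BJ)/def2-SVP in the gas phase.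

Now the same structures at other levels. Keeping the structures of the saddle point and of the minima on both sides as B3LYP-D3(BJ)/def2-SVP gave them, the barrier in electronic energy above the minimum at the reactant end of the path in the gas phase is 7.0 kcal/mol at B3LYP-D3(BJ)/def2-SVP, 7.2 kcal/mol at PBE0-D3(BJ)/def2-SVP, 9.4 kcal/mol at ωB97X-D/6-311+G(d,p) and 9.2 kcal/mol at ωB97M-V/def2-TZVP. The comparison with the level of the geometries comes next: set against B3LYP-D3(BJ)/def2-SVP, PBE0-D3(BJ)/def2-SVP//B3LYP-D3(BJ)/def2-SVP moves the barrier, counted from the minimum at the reactant end of the path, by 0.2 kcal/mol, which counts as about the same, both in electronic energy in the gas phase. In the second comparison, set against B3LYP-D3(BJ)/def2-SVP, ωB97X-D/6-311+G(d,p)//B3LYP-D3(BJ)/def2-SVP raises the barrier, counted from the minimum at the reactant end of the path, by 2.4 kcal/mol, both in electronic energy in the gas phase.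

Last comes the end of the path, where the open chain has become the ring of the product. The step has a -19.3 kcal/mol reaction energy in electronic energy between the minima at the two ends of the path at B3LYP-D3(BJ)/def2-SVP in the gas phase. The step ends with a -24.1 kcal/mol reaction energy in electronic energy between the minima at the two ends of the path at ωB97M-V/def2-TZVP//B3LYP-D3(BJ)/def2-SVP in the gas phase.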